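`CO[Si:8]C.C[Si](C)(C)C[SiH3:1]`

Let us start with the two partners as they stand on the board, and take our time over them. Si8 carries just two groups, a methoxy group and a methyl group. Si1 is the silicon of the other partner, and it carries three hydrogens, one of which we label H1, along with a methylene group. That methylene group links Si1 to a trimethylsilyl group, so the reacting silicon sits one carbon away from a second silicon. Written out, the reaction is `CO[Si:8]C.C[Si](C)(C)C[SiH3:1]>>CO[Si@H:8](C)[SiH2:1]C[Si](C)(C)C`. As drawn, from left to right, this step is an insertion of a silylene into the Si-H bond of a hydrosilane.

Now we compare the two sides atom by atom. Si8-Si1 forms, Si8-H1 forms, and Si1-H1 breaks: two new bonds and one lost. The methoxy and methyl groups stay on Si8, and the methylene group and the other two hydrogens stay on Si1. Si8 has two bonds in the drawing of the reactant and four in the drawing of the product, where it bears four different groups: methoxy, methyl, the former H1 and Si1. Si1 has four bonds on both sides of the arrow, with Si8 in the place of H1.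

To fix our terms for the walk along the path, here the level is B3LYP-D3(BJ)/def2-SVP in the gas phase, energies are told in electronic energy and a barrier is measured from the complex of the two partners, save where something else is named. In the same way, by bond order is meant the Wiberg bond order in the IAO basis, by charge the IAO charge.

Now we walk from the reactant end, with our eyes on the three bonds among Si8, Si1 and H1. 25% into the stretch of the path in which the bonds change, the electronic energy at B3LYP-D3(BJ)/def2-SVP in the gas phase stands at 3.1 kcal/mol above the complex of the two partners; Si8-Si1 is 2.93 Å long (bond order 0.17), Si8-H1 is 2.15 Å long (0.14), Si1-H1 is 1.51 Å long (0.80).

Where does the transition state lie? The transition state lies at 73% of the stretch of the path in which the bonds change. How high is it? The climb comes out as a barrier of 13.5 kcal/mol at B3LYP-D3(BJ)/def2-SVP in the gas phase, in electronic energy, above the complex of the two partners. Right beside this figure stands a barrier of 12.8 kcal/mol at ωB97M-V/def2-TZVP//B3LYP-D3(BJ)/def2-SVP in the gas phase, in electronic energy, above the complex of the two partners. How far have the bond changes come at that point? Judged by how far the bond changes have come at the transition state, 61% on average (under 40% early, over 60% late), the transition state is late; the per cent of the stretch says where it lies on the way, which is another measure. The path has a single stage.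

Then we read Si8-Si1, Si8-H1 and Si1-H1 once more. 100% into the stretch of the path in which the bonds change, the electronic energy at B3LYP-D3(BJ)/def2-SVP in the gas phase stands at 0.2 kcal/mol above the complex of the two partners; Si8-Si1 is 2.32 Å long (bond order 0.91), Si8-H1 is 1.55 Å long (0.82), Si1-H1 is 2.29 Å long (0.06). The path goes on beyond the point at 100% of that stretch: the energy there is still 36.4 kcal/mol above the minimum at the product end of the path. The step has a -36.2 kcal/mol reaction energy at B3LYP-D3(BJ)/def2-SVP in the gas phase, in electronic energy, between the minima at the two ends of the path.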